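`CC(C)/[CH:3]=[S+:6]/[O-:1].CC[C:4](C)=[CH2:5]>>CC[C@@:4]1(C)[C@H:3](C(C)C)[S:6][O:1][CH2:5]1`

`CC(C)/[CH:3]=[S+:6]/[O-:1].C[C:4](C(F)F)=[CH2:5]>>CC(C)[C@H:3]1[S:6][O:1][CH2:5][C@:4]1(C)C(F)F`

Read from left to right, both reactions drawn here are of one class: each is a 1,3-dipolar cycloaddition of a sulfine (a thiocarbonyl oxide) to an alkene.

Both the ethyl member and the difluoromethyl member start from one sulfine, with an isopropyl group and a hydrogen on C3, a double bond C3-S6, and O1 on S6; the formal positive charge stands on S6 and the formal negative charge on O1. The alkene partner in each has a terminal methylene end, C5, doubly bonded to C4, and C4 bears a methyl group. Two bonds form, C3-C4 and O1-C5, and these close the ring. C3-S6 drops to a single bond and C4-C5 drops to a single bond; no bond is drawn as breaking outright, and the formal charges disappear. The one group that differs is the other substituent on C4: an ethyl group in the ethyl member, a difluoromethyl group in the difluoromethyl member. It sits directly on a reacting atom, C4, an end of the new bond C3-C4, and stands outside the ring. Each product is a saturated five-membered ring running C3, S6, O1, C5, C4 and back to C3, with neutral two-coordinate sulfur. In each, C3 bears the isopropyl group and a hydrogen, C4 bears the methyl group and the varied group, and C5 is a ring methylene between O1 and C4.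

The numbers compared are barriers at B3LYP-D3(BJ)/def2-SVP in the gas phase; one set of geometries, from B3LYP-D3(BJ)/def2-SVP, serves both kinds of energy, and the harmonic frequencies come from there too; no lower barrier is named where the two lie within 1.0 kcal/mol; both members' barriers are counted from the separated molecules; 298.15 K and 1 atm, ideal gas, are the conditions of the free energies; two freely moving molecules have become one body at the saddle point, which trades translation and rotation for vibration, and the free energy counts this trade where the electronic energy does not.

The ethyl member comes to a barrier of 12.4 kcal/mol in electronic energy, the difluoromethyl member to one of 9.8 kcal/mol; the gap is 2.6 kcal/mol, and the lower barrier is the difluoromethyl member's.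

In free energy the barrier is 27.5 kcal/mol for the ethyl member and 24.7 kcal/mol for the difluoromethyl member, a gap of 2.8 kcal/mol with the difluoromethyl member as the lower.

The barriers move by +15.1 kcal/mol for the ethyl member and by +14.9 kcal/mol for the difluoromethyl member between electronic energy and free energy: the gap (the difluoromethyl member's barrier less the ethyl member's) goes from -2.6 kcal/mol to -2.8 kcal/mol and so moves by 0.2 kcal/mol.

Over 436 counted pairs, made of 356 reactions of this class, a barrier's move has a median size of 14.8 kcal/mol, a gap's move one of 0.4 kcal/mol, and eight of ten gaps move by no more than 0.8 kcal/mol; the order that is called in electronic energy, in 297 pairs, stands in free energy in 245, is turned round in none and is too close to call in 52; the count takes in this pair too.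

With a further pair of the class in view, what the gap is in electronic energy serves as the estimate in free energy, and eight of ten stay within 0.8 kcal/mol of that; against a gap's 0.4 kcal/mol, a barrier's own median move is 14.8 kcal/mol: twice as much or more; none of these numbers says how accurate the harmonic treatment is.

Worked on this pair: a move of 0.2 kcal/mol, within the allowance of 0.8 kcal/mol; the difluoromethyl member has the lower barrier in electronic energy and in free energy alike: the order holds.

How often such an estimate holds was counted on some computed cases of the class; for further cases it may hold less often.

The def2-SVP basis is too small for the bonds of oxidised sulfur. With the geometries unchanged, a better level, ωB97M-V/def2-TZVP, gives electronic barriers of 24.0 kcal/mol for the ethyl member and 22.0 kcal/mol for the difluoromethyl member.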